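`CCC[C@@:9]1(C)[CH2:2][C:5](=O)[N:4]1C`

We start at the board with the reactant, and we read it slowly. The molecule has one ring, and that ring has four members. Going round it we meet N4, C5, C2 and C9, and then we are back at N4. N4 carries a methyl group. C5 is the carbonyl carbon, with its oxygen outside the ring. C2 is a plain methylene. C9 is a stereocentre that carries a methyl group and a propyl group beside its two ring bonds.

Here is the step we are looking at: `CCC[C@@:9]1(C)[CH2:2][C:5](=O)[N:4]1C>>CCC[C:9](C)=[CH2:2].C[N:4]=[C:5]=O`. As drawn, from left to right, this step is a [2+2] cycloreversion of a beta-lactam to an alkene and an isocyanate. Two ring bonds break, C2-C5 and C9-N4. On the alkene side C2-C9 rises to a double bond, and on the isocyanate side N4-C5 rises to a double bond. The carbonyl oxygen stays on C5, the methyl group stays on N4, and the methyl and propyl groups stay on C9.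

So the drawing tells us what changes, and it tells us nothing about how high the saddle point between the two ends stands. How high is it? And when we say the barrier, which number do we mean: does it keep one value from one kind of energy to the next, or does each kind place it somewhere of its own?

We fix our terms before we write any energy: here the level is ωB97M-V/def2-TZVP//B3LYP-D3(BJ)/def2-SVP in the gas phase, energies are told in electronic energy and a barrier is measured from the reactant at its lowest located minimum, save where something else is named. On those terms the calculation finds a 53.3 kcal/mol barrier above the reactant at its lowest located minimum, in electronic energy at ωB97M-V/def2-TZVP//B3LYP-D3(BJ)/def2-SVP in the gas phase. That is our reference number, and we climb the ladder of energy kinds from it, one rung at a time.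

The next rung brings in the vibrations of the molecule at rest. We write down a 50.2 kcal/mol barrier above the reactant at its lowest located minimum, in electronic energy with zero-point energy at ωB97M-V/def2-TZVP//B3LYP-D3(BJ)/def2-SVP in the gas phase.

The enthalpy of activation is the enthalpy difference between the saddle point and the reactant: the electronic energy difference with the zero-point term, the thermal energy and the pressure-volume work brought in. For this saddle point we have a 50.9 kcal/mol barrier above the reactant at its lowest located minimum, in enthalpy at ωB97M-V/def2-TZVP//B3LYP-D3(BJ)/def2-SVP in the gas phase.

The next rung is free energy, with every mode treated as harmonic. Here we have a 48.2 kcal/mol barrier above the reactant at its lowest located minimum, in free energy (harmonic, 1 atm) at ωB97M-V/def2-TZVP//B3LYP-D3(BJ)/def2-SVP in the gas phase. Low modes come next, handled after Grimme in place of the harmonic form. With them we note a 49.1 kcal/mol barrier above the reactant at its lowest located minimum, in free energy (low modes after Grimme, 1 atm) at ωB97M-V/def2-TZVP//B3LYP-D3(BJ)/def2-SVP in the gas phase.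

The standard state is the last choice on the ladder. The harmonic version on the molar scale carries a 48.2 kcal/mol barrier above the reactant at its lowest located minimum, in free energy (harmonic, 1 M) at ωB97M-V/def2-TZVP//B3LYP-D3(BJ)/def2-SVP in the gas phase. The low-mode version on the molar scale carries a 49.1 kcal/mol barrier above the reactant at its lowest located minimum, in free energy (low modes after Grimme, 1 M) at ωB97M-V/def2-TZVP//B3LYP-D3(BJ)/def2-SVP in the gas phase.

Now for where the step leads, `C=C(C)CCC` with `CN=C=O`. The path has a reaction energy of 14.3 kcal/mol between the minima at the two ends of the path, in electronic energy at B3LYP-D3(BJ)/def2-SVP in the gas phase. We also find a reaction energy of 16.2 kcal/mol between the minima at the two ends of the path, in electronic energy at ωB97M-V/def2-TZVP//B3LYP-D3(BJ)/def2-SVP in the gas phase.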